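We start with the bonds to make and break, and for that we need the step on the board: `O=c1o[cH:5][cH:8][cH:9][cH:4]1.NC(=O)[CH:3]=[CH2:6]>>NC(=O)[C@@H:3]1[C@@H:5]2OC(=O)[C@@H:4]([CH:9]=[CH:8]2)[CH2:6]1`. Two bonds form, C4-C6 and C5-C3, and nothing is drawn as breaking. C4 is the ring carbon bonded to the carbonyl carbon, and C5 is the ring carbon bonded to the ring oxygen. On the other partner, C6 is the methylene end of the alkene, and C3 carries the amide group.

In the ring of `O=c1[cH:4][cH:9][cH:8][cH:5]o1`, C4-C9 and C8-C5 are drawn double. Each drops to a single bond, and C9-C8 rises to a double bond. In `[CH2:6]=[CH:3]C(N)=O`, C6-C3 drops to a single bond. In the product, `NC(=O)[C@H:3]1[CH2:6][C@@H:4]2[CH:9]=[CH:8][C@H:5]1OC2=O`, C4 and C5 stay linked through the carbonyl carbon and the ring oxygen, through C9 and C8, and now through C6 and C3 as well. The step drawn here, read from left to right, is a Diels-Alder reaction of a 2-pyrone with an alkene.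

The saddle point between these two sides and the minima on both sides were optimised at B3LYP-D3(BJ)/def2-SVP, and every other level here is a single point on those geometries. How high is this saddle point above the two separated molecules? How far does that number differ from level to level? Barriers are counted from the separated molecules; unless something else is named they are given in electronic energy, in the gas phase, at B3LYP-D3(BJ)/def2-SVP.

We take first the level that changes only the basis set in its name. For this saddle point, set against B3LYP-D3(BJ)/def2-SVP, B3LYP-D3(BJ)/6-31G(d)//B3LYP-D3(BJ)/def2-SVP moves the barrier, counted from the separated molecules, by 0.6 kcal/mol, which counts as about the same, both in electronic energy in the gas phase. Then we take the level whose name changes in both parts. For this same saddle point, set against B3LYP-D3(BJ)/def2-SVP, PBE0-D3(BJ)/def2-TZVP//B3LYP-D3(BJ)/def2-SVP moves the barrier, counted from the separated molecules, by 0.1 kcal/mol, which counts as about the same, both in electronic energy in the gas phase. So what are the heights themselves? In the calculation, with the saddle point and the minima on both sides kept as optimised at B3LYP-D3(BJ)/def2-SVP, the barrier in electronic energy above the separated molecules in the gas phase comes to 13.2 kcal/mol at B3LYP-D3(BJ)/def2-SVP, 12.6 kcal/mol at B3LYP-D3(BJ)/6-31G(d) and 13.3 kcal/mol at PBE0-D3(BJ)/def2-TZVP.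

Now the product side of the saddle point, with C4-C6 and C5-C3 in place. The calculation arrives at a reaction energy between the separate, relaxed molecules of the two sides, in electronic energy at B3LYP-D3(BJ)/def2-SVP in the gas phase that comes to -26.9 kcal/mol. Next in the same order of levels stands a reaction energy between the separate, relaxed molecules of the two sides, in electronic energy at B3LYP-D3(BJ)/6-31G(d)//B3LYP-D3(BJ)/def2-SVP in the gas phase that comes to -27.0 kcal/mol. Last comes a reaction energy between the separate, relaxed molecules of the two sides, in electronic energy at PBE0-D3(BJ)/def2-TZVP//B3LYP-D3(BJ)/def2-SVP in the gas phase that comes to -31.6 kcal/mol.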